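What did the forecaster have to go on? I list it. It had the two reactants, `C[CH:4]=[O:2]` and `O[C:3]#[CH:5]`, and the product `C[C@@H:4]1[O:2][C:3](O)=[CH:5]1`. It had the list of bonds that change. It had the method and the medium. It had no energy, no distance, no bond order. I keep that line sharp and go through the structures myself.

Two molecules on one side, one molecule on the other. C4-C5 forms. O2-C3 forms. These two new bonds close a ring of four atoms: C4, O2, C3 and C5. C4-O2 is drawn double in the aldehyde and drops to a single bond in the ring. C3-C5 is drawn triple in the alkyne and double in the product. C3 bears a hydroxyl group. C4 bears a methyl group. C5 is the end carbon of the alkyne and carries a hydrogen.

Next the forecast, step by step. The forecaster reasoned that the hydroxyl group on C3 pushes electron density onto C5. It thought that C5 would therefore be the nucleophilic end and that C4 would be the electrophilic one. The methyl group was thought to change nothing in this. The forecaster expected C4-C5 to be the shorter of the two new contacts at the saddle point. It reasoned that positive charge would build on C3 and that the hydroxyl group would stabilise it. It pictured O2 as carrying negative charge and expected a long distance between O2 and C3 at the saddle point. With one bond advanced and the other not, the forecaster judged that the transition state would be central. For the height, the forecaster argued that charge separation with nothing around to stabilise it should cost energy, and it expected a climb that could be made all the same.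

I turn to the geometry. How long are the two new contacts? The calculation gives 1.84 Å for C4-C5 and 2.11 Å for O2-C3 at the transition state.

Next I want to know how much bonding sits in those distances. A convention comes with that: bond orders are Wiberg bond orders in the IAO basis and charges are IAO charges, at B3LYP-D3(BJ)/def2-SVP on the data set's geometries. On how the two compare, the bond order of C4-C5 at the transition state, 0.52, is larger than that of O2-C3, 0.17. In shares of the change, C4-C5 has made 51% of its change in bond order at the transition state, and O2-C3 has made 16% of its change in bond order. The calculation also says that on average the two forming bonds stand at 34% of their change in bond order.

The other two ring bonds deserve a look. The calculation finds a bond order of 1.24 for C4-O2 and a bond order of 2.09 for C3-C5.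

Where does the charge sit? On the aldehyde atoms the calculation places a charge of 0.28 e on C4 and a charge of -0.68 e on O2. On the alkyne atoms it places a charge of 0.40 e on C3 and a charge of -0.34 e on C5.

Next the energies, and I fix the convention: unless something else is named, an energy here is an electronic energy at B3LYP-D3/TZVP in the gas phase, and a barrier is counted from the separate reactants, each as the data set optimised it on its own. The energies are the RGD1 data set's own, at B3LYP-D3/TZVP; the set assigned the saddle point to this reaction with a trained classifier and reports no path followed from it at a DFT level; bond orders and charges are ours, at B3LYP-D3(BJ)/def2-SVP on the data set's geometries. For the forward climb the calculation gives a barrier of 42.2 kcal/mol in electronic energy at B3LYP-D3/TZVP in the gas phase (above the separate reactants, each as the data set optimised it on its own). Between the two sides it gives a reaction energy of -25.7 kcal/mol in electronic energy at B3LYP-D3/TZVP in the gas phase (between the molecules of the two sides, each as the data set optimised it on its own). For the way back it gives a reverse barrier of 67.8 kcal/mol in electronic energy at B3LYP-D3/TZVP in the gas phase (above the product as the data set optimised it on its own).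

I take the guesses one at a time. On the carbon-carbon contact: the blind forecast of 2.05 Å for C4-C5 at the transition state came out 0.21 Å too long. On the oxygen-carbon contact: the forecast of 2.55 Å for O2-C3 came out 0.44 Å too long. On the place of the saddle point: the blind forecast that the transition state would be central does not hold: the transition state is early. On the height: the blind forecast of 28.0 kcal/mol for the barrier in electronic energy at B3LYP-D3/TZVP in the gas phase (above the separate reactants, each as the data set optimised it on its own) came out 14.2 kcal/mol too low.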